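`CC/[CH:7]=[N+:5](/C)[CH2-:6].CO[C:1]#[CH:2]>>CC[C@H:7]1[N:5](C)[CH2:6][CH:2]=[C:1]1OC`

`CC/[CH:7]=[N+:5](/C)[CH2-:6].Br[C:1]#[CH:2]>>CC[C@@H:7]1[N:5](C)[CH2:6][CH:2]=[C:1]1Br`

The two reactions shown share their class: either one, taken from left to right as drawn, is a 1,3-dipolar cycloaddition of an azomethine ylide to an alkyne.

The methoxy member and the bromo member differ in one group: the bromo member has a bromine atom where the methoxy member has a methoxy group. The left-hand side of each reaction holds two molecules. One is the same azomethine ylide in both members. In it, C7 carries an ethyl group and a hydrogen and is double-bonded to N5; N5 carries a methyl group and a formal positive charge; and C6, a methylene end bonded to N5, carries a formal negative charge. The other molecule is an alkyne with a triple bond between C1 and C2, and C2 carries a hydrogen. The right-hand side of each reaction holds one uncharged molecule with a ring of five atoms: N5, C6, C2, C1 and C7. The new bonds are C7-C1 and C6-C2. C7-N5 drops to a single bond, and C1-C2, triple on the left-hand side, is double on the right-hand side. On both sides the changed group stands directly on C1, an atom whose bonds change. On the left-hand side, C2 is its neighbouring ring-forming atom; on the right-hand side, C7 and C2 both are. The methoxy group is attached through its oxygen atom.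

Only the medium changes; the reaction energies stay electronic and at B3LYP-D3(BJ)/def2-SVP; structures are not part of the comparison: reactants and products are the gas-phase ones in both media; a difference of 1.0 kcal/mol or less is too close to call; above that, the lower reaction energy is the more negative or less positive one; right-hand side less left-hand side, taken between the separate, relaxed molecules of the two sides: that is either member's reaction energy.

For the reaction energy in the gas phase the calculation returns -96.1 kcal/mol for the methoxy member and -93.4 kcal/mol for the bromo member; the methoxy member's reaction energy is the lower of the two, by 2.7 kcal/mol.

In a conductor-like polarizable continuum model of acetonitrile, -92.3 kcal/mol is computed as the reaction energy of the methoxy member, -90.6 kcal/mol as that of the bromo member; the methoxy member's reaction energy is the lower of the two, by 1.7 kcal/mol.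

The difference, the bromo member's reaction energy less the methoxy member's, is what a formal exchange would cost or give: the bromo member's reaction forwards together with the methoxy member's backwards.

As the medium changes, the methoxy member's reaction energy shifts by +3.8 kcal/mol, the bromo member's by +2.8 kcal/mol: the difference goes from +2.7 kcal/mol to +1.7 kcal/mol, a change of 1.0 kcal/mol.

In this class, where 545 pairs of 374 reactions are counted, the median shift of a reaction energy is 4.2 kcal/mol in size, the median change of a difference 0.8 kcal/mol; eight in ten differences change by 1.5 kcal/mol or less; a lower member can be named in the gas phase in 468 pairs: in the conductor-like model of acetonitrile the same member is lower in 444, the other in none, and the call is too close in 24; this pair is part of that count.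

If a further pair from the class is to be judged, the difference in the conductor-like model of acetonitrile can be put equal to the one in the gas phase, a rule that is off by 1.5 kcal/mol or less eight times out of ten; the ranking is kept in 444 of 468 ranked pairs; for a single reaction energy the median shift is 4.2 kcal/mol, two times the difference's 0.8 kcal/mol or more; the accuracy of the continuum model is not what these counts test.

The rule, applied to this pair, misses by 1.0 kcal/mol, within the 1.5 kcal/mol allowed; and the methoxy member keeps the lower reaction energy from the gas phase to the conductor-like model of acetonitrile.

How often such an estimate holds was counted on some computed cases of the class; for further cases it may hold less often.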